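On the left of `COC(OC)[CH2:7][C:6](=O)[CH:8]=[N+:3]=[N-:4]>>COC(OC)[CH2:7][CH:8]=[C:6]=O.[N:3]#[N:4]` a diazo group sits directly beside a ketone carbonyl, and on the other side of that carbonyl stands a methylene group bearing a dimethyl acetal carbon with its two methoxy groups. The step drawn here, read from left to right, is a Wolff rearrangement. The reactant `COC([CH2:7][C:6](=O)[CH:8]=[N+:3]=[N-:4])OC` is a diazo ketone: C8 carries one hydrogen and the diazo unit, with N3 drawn with a positive formal charge and the terminal N4 with a negative one. C6 is the carbonyl carbon, and C7 is the methylene carbon that bears the acetal. The product side holds two molecules, the ketene `COC([CH2:7][CH:8]=[C:6]=O)OC` and dinitrogen `[N:3]#[N:4]`. C7-C8 is the new bond of the product side. C7-C6 is lost, and C8-N3 breaks. In the reactant the path from the acetal carbon to C8 runs through C7 and C6; in the product C7 alone lies between them. C6-C8, a single bond in the reactant, rises to a double bond. C6 is the middle carbon of the ketene, and C8 is its end carbon, bearing C7 and the hydrogen. N3-N4, drawn double in the diazo group, is the triple bond of dinitrogen, and the formal charges on N3 and N4 are gone. A reaction energy here is the product side's energy less the reactant side's, taken between the separate, relaxed molecules of the two sides; geometries, harmonic frequencies and energies are all computed at B3LYP-D3(BJ)/def2-SVP in the gas phase; throughout this class one molecule becomes two. This step's reaction energy is -21.6 kcal/mol in electronic energy and -24.4 kcal/mol with zero-point energy: a correction of -2.8 kcal/mol. Zero-point energy is what vibrations hold even at absolute zero; one molecule ends as two, so some vibrations have turned into free motion, and the product side holds less zero-point energy. Over 8,144 computed steps of every class in which one molecule becomes two (up to 24 non-hydrogen atoms), around a median of -3.8 kcal/mol, four in five of the corrections lie from -5.0 kcal/mol to -2.4 kcal/mol; where no class is known, take 3.8 kcal/mol off the electronic reaction energy and keep a margin of 1.4 kcal/mol. In this class by itself 110 steps are counted: a median correction of -2.9 kcal/mol, with four in five from -3.0 kcal/mol to -2.7 kcal/mol; this step lies inside that range. To estimate the reaction energy with zero-point energy of a further step of this class, take 2.9 kcal/mol off its electronic reaction energy and allow 0.2 kcal/mol, that range's farthest reach from its median; a margin here is on the correction alone, not on the reaction energy's own accuracy. On this step the coarser rule gives -25.4 kcal/mol against -24.4 kcal/mol computed: 1.0 kcal/mol apart, inside the coarser rule's margin of 1.4 kcal/mol. By the class's rule the estimate is -21.6 kcal/mol less 2.9 kcal/mol, or -24.5 kcal/mol: a gap of 0.1 kcal/mol to the computed -24.4 kcal/mol, inside that rule's margin of 0.2 kcal/mol; here the class's rule comes nearer. This step's electronic reaction energy is better taken from ωB97M-V/def2-TZVP, which on the same geometries gives -33.5 kcal/mol.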